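Which of the numbers quoted for one saddle point is the barrier?

Let us start with the drawing, `C[C@@H:3]1[C:9](Br)=[CH:6][CH2:7][S:5]1(=O)=O>>C/[CH:3]=[C:9](/Br)[CH:6]=[CH2:7].O=[S:5]=O`. The reactant is a five-membered ring. In it, S5 carries two oxygens and is bonded to C3 and C7. C3 carries a methyl group and is bonded to C9, which carries the bromine. C9 is double-bonded to C6, and C6 is joined to the methylene carbon C7.

As drawn, from left to right, this step is a cheletropic loss of sulfur dioxide from a 3-sulfolene to a diene.

Reading across the arrow, C3-S5 breaks and C7-S5 breaks. C3-C9 and C6-C7 each rise to a double bond, and C9-C6 drops to a single bond. How high is the climb to the saddle point? Does its figure stay put when the kind of energy changes, or the level, or the medium? And where does the step end?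

We need a convention for the numbers: the level is ωB97M-V/def2-TZVP//B3LYP-D3(BJ)/def2-SVP in the gas phase and the energies are given in electronic energy, unless something else is named; a barrier is counted from the reactant at its lowest located minimum. With that agreed, the step faces a barrier of 38.3 kcal/mol in electronic energy above the reactant at its lowest located minimum at ωB97M-V/def2-TZVP//B3LYP-D3(BJ)/def2-SVP in the gas phase.

Now climb the ladder of kinds of energy. Its next rung is a barrier of 36.3 kcal/mol in electronic energy with zero-point energy above the reactant at its lowest located minimum at ωB97M-V/def2-TZVP//B3LYP-D3(BJ)/def2-SVP in the gas phase. Then comes a barrier of 36.7 kcal/mol in enthalpy above the reactant at its lowest located minimum at ωB97M-V/def2-TZVP//B3LYP-D3(BJ)/def2-SVP in the gas phase. The rung above that is a barrier of 35.8 kcal/mol in free energy (harmonic, 1 atm) above the reactant at its lowest located minimum at ωB97M-V/def2-TZVP//B3LYP-D3(BJ)/def2-SVP in the gas phase. Beside it stands a barrier of 35.8 kcal/mol in free energy (low modes after Grimme, 1 atm) above the reactant at its lowest located minimum at ωB97M-V/def2-TZVP//B3LYP-D3(BJ)/def2-SVP in the gas phase.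

One more choice remains. The standard state of a free energy for a dissolved species is the fixed concentration to which every species is referred, whereas for a gas it is a fixed pressure. Written for that reference, the step has a barrier of 35.8 kcal/mol in free energy (harmonic, 1 M) above the reactant at its lowest located minimum at ωB97M-V/def2-TZVP//B3LYP-D3(BJ)/def2-SVP in the gas phase. Its companion is a barrier of 35.8 kcal/mol in free energy (low modes after Grimme, 1 M) above the reactant at its lowest located minimum at ωB97M-V/def2-TZVP//B3LYP-D3(BJ)/def2-SVP in the gas phase.

Next, keep the geometries and change the method used for the energy. Side by side, with the saddle point and the minima on both sides kept as optimised at B3LYP-D3(BJ)/def2-SVP, the barrier in electronic energy above the reactant at its lowest located minimum in the gas phase comes to 23.5 kcal/mol at B3LYP-D3(BJ)/def2-SVP, 31.3 kcal/mol at PBE0-D3(BJ)/def2-SVP, 32.8 kcal/mol at ωB97X-D/def2-SVP, 38.2 kcal/mol at ωB97X-D/def2-TZVP and 38.3 kcal/mol at ωB97M-V/def2-TZVP. Taken one at a time, going from B3LYP-D3(BJ)/def2-SVP to PBE0-D3(BJ)/def2-SVP//B3LYP-D3(BJ)/def2-SVP, in electronic energy in the gas phase, raises the barrier, counted from the reactant at its lowest located minimum, by 7.8 kcal/mol. Likewise, going from B3LYP-D3(BJ)/def2-SVP to ωB97X-D/def2-SVP//B3LYP-D3(BJ)/def2-SVP, in electronic energy in the gas phase, raises the barrier, counted from the reactant at its lowest located minimum, by 9.3 kcal/mol. The third comparison is this: going from B3LYP-D3(BJ)/def2-SVP to ωB97X-D/def2-TZVP//B3LYP-D3(BJ)/def2-SVP, in electronic energy in the gas phase, raises the barrier, counted from the reactant at its lowest located minimum, by 14.7 kcal/mol.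

Last comes the surrounding medium, with two continuum models for each of two solvents. For the one model, going from the gas phase to a conductor-like polarizable continuum model of acetonitrile at B3LYP-D3(BJ)/def2-SVP, in electronic energy, moves the barrier, counted from the reactant at its lowest located minimum, by 0.9 kcal/mol, which counts as about the same. For the other, going from the gas phase to the SMD (solvation model based on density) continuum model of acetonitrile at B3LYP-D3(BJ)/def2-SVP, in electronic energy, moves the barrier, counted from the reactant at its lowest located minimum, by 0.8 kcal/mol, which counts as about the same. In the second solvent, going from the gas phase to a conductor-like polarizable continuum model of toluene at B3LYP-D3(BJ)/def2-SVP, in electronic energy, moves the barrier, counted from the reactant at its lowest located minimum, by 0.6 kcal/mol, which counts as about the same. With its other model, going from the gas phase to the SMD (solvation model based on density) continuum model of toluene at B3LYP-D3(BJ)/def2-SVP, in electronic energy, moves the barrier, counted from the reactant at its lowest located minimum, by 0.4 kcal/mol, which counts as about the same.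

That leaves the question of where the step leads. The path closes with a 1.0 kcal/mol reaction energy in electronic energy between the minima at the two ends of the path at B3LYP-D3(BJ)/def2-SVP in the gas phase. Beside it stands a 13.3 kcal/mol reaction energy in electronic energy between the minima at the two ends of the path at ωB97M-V/def2-TZVP//B3LYP-D3(BJ)/def2-SVP in the gas phase.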